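Two bonds to hydrogen change in `C/[C:9](O)=[C:3](/N)[CH:6]=O>>C[CH:9](O)[C:3](N)=[C:6]=O`: C9-H6 forms and C6-H6 breaks. What changes in this step is this: a carbon-hydrogen bond forms, a carbon-hydrogen bond breaks, a carbon-carbon single bond becomes a double bond and a carbon-carbon double bond becomes a single bond; the class of this step holds steps that start from one molecule, taken from a public data set and computed anew, that share one pattern of such changes with it. For the class it counts which bonds change and which of them share an atom, nothing else in the molecule; no member has more than 8 non-hydrogen atoms.

What does the reactant carry at its reacting atoms? It is an open chain with a double bond between C9 and C3. C9 bears a methyl group and a hydroxyl group, and it has no hydrogen of its own. C3 bears an amino group and is joined by a single bond to C6. C6 is an aldehyde carbon, with a doubly bonded oxygen and H6.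

Where does H6 go? C6 and C9 are both bonded to C3, so the hydrogen shifts between two neighbours of one carbon. At the saddle point the reacting atoms C9, C3, C6 and H6 form a ring of four atoms.

What becomes of the carbon chain? C3-C6 rises to a double bond, and C9-C3 drops to a single bond.

What is new in the product? `C[CH:9](O)[C:3](N)=[C:6]=O` is a ketene: C6 now has two double bonds, one to C3 and one to oxygen, and C9 has become a saturated carbon that bears the former H6.

Geometries from B3LYP-D3(BJ)/def2-SVP; on them electronic energies in the gas phase, barriers from the minimum at the reactant end of the path. 64.9 kcal/mol at B3LYP/def2-SVP, 65.1 kcal/mol at B3LYP-D3(BJ)/def2-SVP: this step's barrier moves by +0.2 kcal/mol between the two. The class's own record, 194 steps computed alike: a median move of -0.1 kcal/mol, eight of ten from -0.6 kcal/mol to +0.3 kcal/mol: this step lies inside that span. A small median move, -0.1 kcal/mol: the allowance is what to mind; for a next step of this class computed alike, add the class's median to its barrier at B3LYP/def2-SVP and allow 0.5 kcal/mol either way for the barrier at B3LYP-D3(BJ)/def2-SVP: of the steps counted, eight of ten or more bear that out. 0.2 kcal/mol is this step's miss with nothing added, 0.3 kcal/mol its miss with the median added (64.9 kcal/mol gives 64.8 kcal/mol, against 65.1 kcal/mol at B3LYP-D3(BJ)/def2-SVP); the second is within the allowance; for this one step adding the median widens the miss. This step is one of the 194 steps counted.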